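`C[C:6]([O:5][C@H:7](c1ccc(O)cc1)[CH:3]=[CH2:2])=[CH2:1]`

The ring in which the bonds change at the saddle point holds six atoms, C1, C6, O5, C7, C3 and C2, and each of them can be read from the step as drawn: `C[C:6]([O:5][C@H:7](c1ccc(O)cc1)[CH:3]=[CH2:2])=[CH2:1]>>C[C:6](=[O:5])[CH2:1][CH2:2]/[CH:3]=[CH:7]\c1ccc(O)cc1`. In the reactant, C6 carries a methyl group, the methylene end C1 and O5. O5 leads on to C7, which bears the hydroxyphenyl group and the vinyl unit of C3 and C2. The two methylene ends, C1 and C2, are the atoms that must join: C1-C2 forms and O5-C7 breaks. C6-O5 rises to a double bond, and C7-C3 rises to a double bond. C1-C6 drops to a single bond, and so does C3-C2. The product is a ketone with its carbonyl carbon at C6 and an alkene between C3 and C7. The step drawn here, read from left to right, is a Claisen-type [3,3]-sigmatropic rearrangement of an allyl vinyl or allyl aryl ether, sulfide or amine.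

The saddle point and the minima on both sides were optimised at B3LYP-D3(BJ)/def2-SVP; every other level here is a single point on those geometries. At the saddle point the six atoms of the ring lie roughly as in the boat form of cyclohexane. How high is the barrier at the geometry's own level? How far does the number differ from level to level, and what becomes of the reaction energy?

The setting, unless another is named: electronic energy, B3LYP-D3(BJ)/def2-SVP, the gas phase, with a barrier measured from the reactant at its lowest located minimum. For the climb to the saddle point the calculation finds a 27.6 kcal/mol barrier at B3LYP-D3(BJ)/def2-SVP in the gas phase, in electronic energy, above the reactant at its lowest located minimum. The first of the single points gives a 28.5 kcal/mol barrier at B3LYP/6-31G(d)//B3LYP-D3(BJ)/def2-SVP in the gas phase, in electronic energy, above the reactant at its lowest located minimum. Next comes a 35.5 kcal/mol barrier at ωB97X-D/def2-SVP//B3LYP-D3(BJ)/def2-SVP in the gas phase, in electronic energy, above the reactant at its lowest located minimum. The last single point brings a 34.0 kcal/mol barrier at ωB97X-D/def2-TZVP//B3LYP-D3(BJ)/def2-SVP in the gas phase, in electronic energy, above the reactant at its lowest located minimum.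

Now the reaction energies. For the change from the reactant to the ketone, the computed value is a -22.1 kcal/mol reaction energy at B3LYP-D3(BJ)/def2-SVP in the gas phase, in electronic energy, between the reactant and the product, each at its lowest located minimum. Next comes a -23.6 kcal/mol reaction energy at B3LYP/6-31G(d)//B3LYP-D3(BJ)/def2-SVP in the gas phase, in electronic energy, between the reactant and the product, each at its lowest located minimum. The remaining two are a -23.2 kcal/mol reaction energy at ωB97X-D/def2-SVP//B3LYP-D3(BJ)/def2-SVP in the gas phase, in electronic energy, between the reactant and the product, each at its lowest located minimum and a -22.5 kcal/mol reaction energy at ωB97X-D/def2-TZVP//B3LYP-D3(BJ)/def2-SVP in the gas phase, in electronic energy, between the reactant and the product, each at its lowest located minimum.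

Each single-point barrier can now be set against the barrier at the geometry's own level, in the same sequence of levels. Going from B3LYP-D3(BJ)/def2-SVP to B3LYP/6-31G(d)//B3LYP-D3(BJ)/def2-SVP, in electronic energy in the gas phase, moves the barrier, counted from the reactant at its lowest located minimum, by 0.9 kcal/mol: the two values count as about the same. Next, going from B3LYP-D3(BJ)/def2-SVP to ωB97X-D/def2-SVP//B3LYP-D3(BJ)/def2-SVP, in electronic energy in the gas phase, raises the barrier, counted from the reactant at its lowest located minimum, by 7.9 kcal/mol. Finally, going from B3LYP-D3(BJ)/def2-SVP to ωB97X-D/def2-TZVP//B3LYP-D3(BJ)/def2-SVP, in electronic energy in the gas phase, raises the barrier, counted from the reactant at its lowest located minimum, by 6.4 kcal/mol.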